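Let us begin with what the forecaster could see: the structures, the level, the medium and the bonds that change. It saw no number of the calculation, neither an energy nor a length. On the board, the step as drawn is `N#C[C@H]1[C@H](C(F)(F)F)[C@@H:2]2[C:8](=O)[O:7][C@H:3]1[CH:4]=[CH:1]2>>O=[C:8]=[O:7].N#C[C@H]1[C@H](C(F)(F)F)[CH:2]=[CH:1][CH:4]=[CH:3]1`. As drawn, from left to right, this step is a retro-Diels-Alder loss of carbon dioxide from the bicyclic adduct of a 2-pyrone and an alkene.

Let us read the left-hand structure slowly. C8 carries the carbonyl oxygen and is bonded to C2 and to O7, and O7 is bonded to C3. That short bridge spans C2 and C3. A second bridge runs from C2 through C1 and C4 to C3, with a double bond between C1 and C4. The third bridge holds two saturated carbons: the one bonded to C2 bears the trifluoromethyl group, and the one bonded to C3 bears the cyano group. The right-hand side shows carbon dioxide and a six-membered carbon ring. Two bonds break, C2-C8 and C3-O7. C2-C1 and C4-C3 rise to a double bond, C1-C4 drops to a single bond, and O7-C8 rises to a double bond.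

The forecaster reasoned that the step would give up a bicyclic framework for carbon dioxide and a conjugated diene. The forecaster concluded that this strong driving force should bring the transition state early. It expected both breaking bonds to be only modestly stretched there. The forecaster judged that the cyano and trifluoromethyl groups would merely nudge the barrier. The forecaster expected a barrier close to what it assumed for bridged lactones losing carbon dioxide. It reasoned that C3-O7 would break readily as the carbonyl became carbon dioxide, and it thought C2-C8 would be the stronger bond.

Now we turn to the calculation. What follows is electronic energy at ωB97M-V/def2-TZVP on geometries from B3LYP-D3(BJ)/def2-SVP in the gas phase, with each barrier counted from the reactant at its lowest located minimum, wherever nothing else is named. The step as a whole carries a -2.9 kcal/mol reaction energy between the separate, relaxed molecules of the two sides, in electronic energy at ωB97M-V/def2-TZVP//B3LYP-D3(BJ)/def2-SVP in the gas phase. For the climb itself, with the saddle point and the minima on both sides kept as optimised at B3LYP-D3(BJ)/def2-SVP, the barrier in electronic energy above the reactant at its lowest located minimum in the gas phase comes to 34.5 kcal/mol at B3LYP-D3(BJ)/def2-SVP, 42.0 kcal/mol at M06-2X/def2-TZVP, 39.1 kcal/mol at ωB97X-D/6-311+G(d,p), 39.9 kcal/mol at ωB97X-D/def2-TZVP and 41.5 kcal/mol at ωB97M-V/def2-TZVP. The blind forecast of 31.0 kcal/mol for the barrier in electronic energy above the reactant at its lowest located minimum at ωB97M-V/def2-TZVP//B3LYP-D3(BJ)/def2-SVP in the gas phase turned out 10.5 kcal/mol too low.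

Next we change the surroundings. The barrier, counted from the reactant at its lowest located minimum, falls by 1.5 kcal/mol on the way from the gas phase into the SMD (solvation model based on density) continuum model of acetonitrile, at B3LYP-D3(BJ)/def2-SVP, in electronic energy. The barrier, counted from the reactant at its lowest located minimum, moves by 0.7 kcal/mol on the way from the gas phase into the SMD (solvation model based on density) continuum model of toluene, at B3LYP-D3(BJ)/def2-SVP, in electronic energy: the two values count as about the same.

Now for the bridge itself, one arm at a time. The carbon-carbon arm goes from a C2-C8 distance of 1.53 Å at the reactant end of the path to a C2-C8 distance of 1.81 Å at the transition state. The forecast of 2.10 Å for C2-C8 turned out 0.29 Å too long. The carbon-oxygen arm goes from a C3-O7 distance of 1.44 Å at the reactant end of the path to a C3-O7 distance of 2.15 Å at the transition state. The forecast of 2.02 Å for C3-O7 turned out 0.13 Å too short, which counts as a hit.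

How far has each bond come at the saddle point? We need a measure for that, and by bond order is meant the Wiberg bond order in the IAO basis, by charge the IAO charge, at B3LYP-D3(BJ)/def2-SVP. The bond order of C3-O7 at the transition state, 0.29, is smaller than that of C2-C8, 0.57. Along the chain that becomes the diene, we read a C2-C1 bond order of 1.27 at the transition state, a C1-C4 bond order of 1.44 and a C4-C3 bond order of 1.45. The carbon dioxide unit in the making has an O7-C8 bond order of 1.50. The oxygen of the bridge shows a charge of -0.34 e on O7 at the reactant end of the path and a charge of -0.43 e on O7 at the transition state. Its partner in the breaking bond shows a charge of 0.09 e on C3 at the reactant end of the path and a charge of 0.06 e on C3 at the transition state.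

Let us put the progress on the board. C2-C8 stands at 39% of its change in bond order, and C3-O7 stands at 69% of its change in bond order. The two breaking bonds have made 54% of their change in bond order on average. The path runs in one stage. The blind forecast that the transition state would be early does not hold: this is a central transition state.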